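`[BH3-:6][NH3+:1].c1cc([C:4](C2CC2)=[O:3])co1`

Take nothing on trust, and begin with what is drawn. In one partner B6 and N1 are joined to each other, and each of the two atoms carries three hydrogens. B6 bears a formal negative charge and N1 a formal positive charge. Among those hydrogens, H6 stands on B6 and H1 stands on N1. In the other partner C4 is the carbon of a carbonyl group, double-bonded to O3. The same carbon carries two rings. The first is a cyclopropyl ring, with three carbons. The second is a furan ring, with five members, one of them oxygen, and it is attached through a carbon that is not next to that oxygen.

The reaction as drawn is `[BH3-:6][NH3+:1].c1cc([C:4](C2CC2)=[O:3])co1>>[BH2:6][NH2:1].c1cc([C@@H:4](C2CC2)[OH:3])co1`.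

The step drawn here, read from left to right, is a transfer of two hydrogens from an amine borane to a carbonyl group.

H1 goes from N1 to O3, and H6 goes from B6 to C4. H1-O3 forms, H6-C4 forms, H1-N1 breaks, B6-H6 breaks. C4-O3 drops to a single bond. A drawing gives no energies and no distances. Those come from the calculation, and unless something else is named, an energy here is an electronic energy at B3LYP-D3(BJ)/def2-SVP in the gas phase, and a barrier is counted from the complex of the two partners. In the same way, the bond orders are of Wiberg's kind, in the IAO basis.

Where do H1 and H6 stand, then, between the atoms that hold them and the atoms that receive them?

At 3% of the stretch of the path in which the bonds change the electronic energy at B3LYP-D3(BJ)/def2-SVP in the gas phase is 10.7 kcal/mol above the complex of the two partners, with H1-O3 at 1.63 Å (bond order 0.12), H6-C4 at 2.01 Å (0.06), H1-N1 at 1.04 Å (0.78), B6-H6 at 1.22 Å (0.90).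

Where does the transition state lie?

The transition state lies at 37% of the stretch of the path in which the bonds change.

How high does it stand?

The calculation gives an 18.8 kcal/mol barrier in electronic energy above the complex of the two partners at B3LYP-D3(BJ)/def2-SVP in the gas phase. Beside that figure stands a 20.7 kcal/mol barrier in electronic energy above the complex of the two partners at ωB97M-V/def2-TZVP//B3LYP-D3(BJ)/def2-SVP in the gas phase.

How far have the bond changes come there?

Judged by how far the bond changes have come at the transition state, 40% on average (under 40% early, over 60% late), the transition state is central; the per cent of the stretch says where it lies on the way, which is another measure.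

The path runs in one stage. H1 stands in two of the four drawn bond changes.

Do H1-O3 and H1-N1 change together, or one after the other?

Along the path H1-O3 and H1-N1 change together.

Is either of them further along at the transition state?

At the transition state, H1-O3 and H1-N1 are about equally far along.

And where on the stretch is each of them half changed?

H1-O3 is half changed at 40% of the stretch of the path in which the bonds change, and H1-N1 is half changed at 41% of that stretch.

H6 gets the same test. Is either of B6-H6 and H6-C4 further along at the transition state?

B6-H6 and H6-C4 are about equally far along at the transition state.

Where on the stretch is each of these two half changed?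

B6-H6 is half changed at 38% of the stretch of the path in which the bonds change, and H6-C4 is half changed at 39% of that stretch.

What is left of H1-N1 and B6-H6 at the last point worth checking?

At 99% of the stretch of the path in which the bonds change the electronic energy at B3LYP-D3(BJ)/def2-SVP in the gas phase is 0.6 kcal/mol above the complex of the two partners, with H1-O3 at 0.97 Å (bond order 0.80), H6-C4 at 1.11 Å (0.86), H1-N1 at 1.97 Å (0.07), B6-H6 at 1.92 Å (0.07).

At 99% of that stretch the path is not yet at its end: the energy there lies 5.4 kcal/mol above the minimum at the product end of the path.

The step has a -4.8 kcal/mol reaction energy in electronic energy between the minima at the two ends of the path at B3LYP-D3(BJ)/def2-SVP in the gas phase.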